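The bonds to make in `C[C:7](=[O:3])[CH:9]=[C:1]=[O:6].FC(F)(F)[C:8]#[CH:10]>>C[c:7]1[o:3][cH:10][c:8](C(F)(F)F)[c:1](=[O:6])[cH:9]1` are O3-C10 and C1-C8, and no bond breaks outright. Meanwhile O3-C7 drops to a single bond, C7-C9 rises to a double bond, C9-C1 drops to a single bond and C8-C10 drops from a triple to a double bond. You can read all of that off the drawing.

Now, what do we vary? The partner `C[C:7](=[O:3])[CH:9]=[C:1]=[O:6]` stays as it is. The alkyne is `[CH:10]#[C:8]C(F)(F)F` in the trifluoromethyl member and `[CH:10]#[C:8]c1ccc(Cl)cc1` in the 4-chlorophenyl member. The group stands on C8, and you will notice that C8 gains a bond, C1-C8. The change therefore sits directly on a reacting atom, two bonds from nothing: it is right where the action is.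

That leaves you with some open questions. What does the swap do to the barrier? Does it touch the balance between the two new bonds? Where does the charge on the reacting carbons go?

Take the barrier. For everything that comes, energies are given in electronic energy at ωB97M-V/def2-TZVP//B3LYP-D3(BJ)/def2-SVP in the gas phase, unless something else is named, and a barrier is counted from the separated molecules. From the trifluoromethyl member to the 4-chlorophenyl member the barrier in electronic energy above the separated molecules at ωB97M-V/def2-TZVP//B3LYP-D3(BJ)/def2-SVP in the gas phase goes up by 3.7 kcal/mol, from 21.4 kcal/mol to 25.1 kcal/mol.

Now look at each transition state, and for that you need one convention: bond orders are Wiberg bond orders in the IAO basis and charges are IAO charges, at B3LYP-D3(BJ)/def2-SVP. Start with C1-C8, the bond made by the atom carrying the group. How does it stand against O3-C10? C1-C8 and O3-C10 are about equally far along at the transition state of the trifluoromethyl member, and C1-C8 and O3-C10 are about equally far along at the transition state of the 4-chlorophenyl member. And if you set the pair side by side? The two members are about the same in the share of its change in bond order that O3-C10 has made, the share of its change in bond order that C1-C8 has made and the charge on O3, all at the transition state. Where on the path does the saddle point sit? The transition state is early in both members.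

Next, the charges. On C8, the atom carrying the group, the charge on C8 at the transition state of the 4-chlorophenyl member, -0.11 e, is more positive than that at the transition state of the trifluoromethyl member, -0.19 e. Its neighbour C10 is the atom that takes the new bond to O3, and there the charge on C10 at the transition state of the 4-chlorophenyl member, -0.05 e, is more negative than that at the transition state of the trifluoromethyl member, -0.01 e. At the other end of the new C1-C8 bond, C1 shows a charge of 0.46 e on C1 at the transition state of the trifluoromethyl member and a charge of 0.44 e on C1 at the transition state of the 4-chlorophenyl member.

Where does each step end? The reaction energy in electronic energy between the separate, relaxed molecules of the two sides at ωB97M-V/def2-TZVP//B3LYP-D3(BJ)/def2-SVP in the gas phase for the 4-chlorophenyl member, -55.5 kcal/mol, is higher than that for the trifluoromethyl member, -61.8 kcal/mol.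

And what do you see at the level used for the geometries? The barrier in electronic energy above the separated molecules at B3LYP-D3(BJ)/def2-SVP in the gas phase for the 4-chlorophenyl member, 17.0 kcal/mol, is higher than that for the trifluoromethyl member, 13.8 kcal/mol.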